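What does it take to join these two molecules into one bridged ring system? The step as drawn is `CO[c:10]1[cH:5][cH:9][cH:4]c(=O)[o:1]1.C[C:8]#[CH:2]>>CO[C@:10]12[CH:5]=[CH:9][C@H:4](C(=O)[O:1]1)[C:8](C)=[CH:2]2`. As drawn, from left to right, this step is a Diels-Alder reaction of a 2-pyrone with an alkyne. Partner A is `CO[c:10]1[cH:5][cH:9][cH:4]c(=O)[o:1]1`, which bears O1, C4, C5, C9 and C10, and partner B is `[CH:2]#[C:8]C`, which bears C2 and C8.

Start with the drawing. Partner A is a six-membered ring that holds O1 and a carbonyl carbon side by side, with a methoxy group on C10 and a hydrogen on each of C4, C5 and C9. Partner B carries a methyl group on C8 and a hydrogen on C2. Two bonds have to form, C4-C8 and C10-C2, and they tie the two ends of the alkyne across the ring. O1 and the carbonyl carbon stay in place as a bridge between C4 and C10. Elsewhere the drawing shifts: C4-C9 and C5-C10 drop to single bonds, C9-C5 rises to a double bond, and C8-C2, drawn triple, ends up drawn double. The two ring ends are also unlike: C10 carries the methoxy group and O1, while C4 carries the carbonyl carbon and a hydrogen.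

A sceptic wants several things settled here. Is there an intermediate on the way? How long are the new bonds at the saddle point, and how far has each come? Which pair of frontier orbitals stands closer in energy? What does the climb cost, and where does the step end?

Take the path itself. Along the path the bonds change in one stage, and the saddle point has a single imaginary frequency of 546i cm-1. The optimised structure there has lengths of 2.27 Å for C4-C8 and 2.11 Å for C10-C2 at the transition state. The path closes on C4-C8 measuring 1.53 Å at the product end of the path and C10-C2 measuring 1.52 Å.

Lengths alone leave the degree of bonding open, and a second yardstick is needed. Charges are IAO charges and bond orders are Wiberg bond orders in the IAO basis, at B3LYP-D3(BJ)/def2-SVP. The bond order of C10-C2 at the transition state, 0.38, is larger than that of C4-C8, 0.31. C4-C8 stands at 32% of its change in bond order at the transition state, and C10-C2 stands at 39% of its change in bond order. On average the two forming bonds stand at 35% of their change in bond order, with a synchronicity of 0.91 at the transition state. The transition state is early.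

What has become of the old bonds at that point? The ring of partner A shows C9-C5 with a bond order of 1.53 at the transition state, C4-C9 with a bond order of 1.35 and C5-C10 with a bond order of 1.23. The alkyne of partner B shows C8-C2 with a bond order of 2.40.

Now the frontier orbitals, taken from the two partners apart. The gap from the HOMO of partner B to the LUMO of partner A at B3LYP-D3(BJ)/def2-SVP, 5.9 eV, is smaller than the gap from the HOMO of partner A to the LUMO of partner B at B3LYP-D3(BJ)/def2-SVP, 7.3 eV.

Next, the cost. What follows is electronic energy at ωB97M-V/def2-TZVP on geometries from B3LYP-D3(BJ)/def2-SVP in the gas phase, with each barrier counted from the complex of the two partners, wherever nothing else is named. The climb comes out as a barrier of 30.3 kcal/mol at ωB97M-V/def2-TZVP//B3LYP-D3(BJ)/def2-SVP in the gas phase, in electronic energy, above the complex of the two partners.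

What does it cost to bend each partner into shape, and what comes back once they interact? The 23.3 kcal/mol of electronic energy to distort partner A, the 15.4 kcal/mol of electronic energy to distort partner B and the electronic interaction energy of -17.3 kcal/mol between them add up to the barrier of 21.4 kcal/mol in electronic energy above the separated molecules at B3LYP-D3(BJ)/def2-SVP in the gas phase.

Where does the step end? The path closes with a reaction energy of -28.6 kcal/mol at ωB97M-V/def2-TZVP//B3LYP-D3(BJ)/def2-SVP in the gas phase, in electronic energy, between the minima at the two ends of the path.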